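As drawn, each reacting atom carries a small set of groups. In the nitrone `C/[N+:4]([O-:2])=[CH:1]/C1CC1`, C1 bears a cyclopropyl group and a hydrogen, and a double bond joins it to N4. N4 bears a methyl group and O2, and the drawing places a positive formal charge on N4 and a negative one on O2. O2 has no other substituent. The second molecule, `FC(F)(F)[C:8]#[CH:6]`, is a terminal alkyne. At one end of its triple bond, C6 bears a hydrogen; at the other, C8 bears a trifluoromethyl group.

The two molecules join at both ends of each reacting unit: C1-C6 forms and O2-C8 forms. In the same step, C1-N4 drops to a single bond and C6-C8 drops to a double bond.

The product, `C[N:4]1[O:2][C:8](C(F)(F)F)=[CH:6][C@H:1]1C1CC1`, is a neutral molecule with a ring of five atoms, which runs from N4 to O2, C8, C6 and C1, and back to N4. The formal charges of the nitrone no longer appear in it. Each group can be traced to its place in this ring. The methyl group stays on N4, which is now a ring nitrogen bonded to O2, C1 and that methyl group. The trifluoromethyl group stays on C8, the ring carbon bonded to O2. C6 retains its hydrogen and is joined to C8 by the one double bond of the ring. The cyclopropyl group stays on C1, which also retains its hydrogen and is now bonded to N4 and C6. C1 is a stereocentre in the product, and the structure is drawn with a single defined configuration there.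

For this reaction's class there is a card, counted over 34 reactions that we computed ourselves; as drawn, each is a 1,3-dipolar cycloaddition of a nitrone to an alkyne, and each has a path that joins its two ends; all of them vary in the group on the nitrone's carbon and in the group on the triple bond. Energies are electronic energies at ωB97M-V/def2-TZVP//B3LYP-D3(BJ)/def2-SVP in the gas phase; a barrier counts from the separated molecules. The card's median barrier is 10.7 kcal/mol, and eight of ten of its barriers lie between 8.3 kcal/mol and 14.9 kcal/mol. As an estimate for a member left out, the median of the others has a mean absolute error of 1.8 kcal/mol; for 65% of the members it lies within two kcal/mol. This reaction's own estimate, made without it, is 10.7 kcal/mol. The calculation gives a barrier of 8.5 kcal/mol. Against the card's middle eight tenths this barrier lies inside the span. At 2.2 kcal/mol too high, the estimate's miss is about as large as the card's mean error of 1.8 kcal/mol. At the saddle point, for C1-C6 the card's middle eight tenths run from 2.05 Å to 2.23 Å, the card's estimate is 2.17 Å, the calculated length 2.24 Å; for O2-C8 the card's middle eight tenths run from 2.03 Å to 2.27 Å, the card's estimate is 2.11 Å, the calculated length 2.08 Å. As judged by how far its bonds have changed, the saddle point is early.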